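`C/[N+:5]([O-:8])=[CH:2]/C#N.N#C[C:7]#[C:9]C#N>>C[N:5]1[O:8][C:9](C#N)=[C:7](C#N)[C@H:2]1C#N`

`C/[CH:2]=[N+:5](/C)[O-:8].N#C[C:7]#[C:9]C#N>>C[C@H:2]1[N:5](C)[O:8][C:9](C#N)=[C:7]1C#N`

One class holds both reactions shown: taken from left to right as drawn, either one is a 1,3-dipolar cycloaddition of a nitrone to an alkyne.

The cyano member and the methyl member take the same alkyne on the left-hand side, with a cyano group on each of its two triply bonded carbons, C7 and C9. Both also take a nitrone with the same core: C2 is double-bonded to N5, N5 bears a methyl group and the formal positive charge, and O8 on N5 bears the formal negative charge. On the right-hand side of each stands one neutral molecule, a five-membered ring running N5, O8, C9, C7, C2 and back to N5. Two bonds form, C2-C7 and O8-C9; the left-hand side has neither. No bond is gone outright: the C2-N5 double bond drops to a single bond, and C7-C9, drawn triple on the left-hand side, is drawn double in the ring. The one group that is changed stands on C2: a cyano group in the cyano member, a methyl group in the methyl member. On the left-hand side it sits on the carbon end of the C2-N5 double bond. On the right-hand side it sits on that same atom, the ring carbon between N5 and C7, which is itself an atom whose bonds change.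

Reactants and products keep their gas-phase structures, and the solvent model is applied to these in a single-point calculation; the four reaction energies are electronic energies, computed at B3LYP-D3(BJ)/def2-SVP; right-hand side less left-hand side, taken between the separate, relaxed molecules of the two sides: that is either member's reaction energy; a difference of 1.0 kcal/mol or less is too close to call; above that, the lower reaction energy is the more negative or less positive one.

The reaction energies in the gas phase are -39.9 kcal/mol (the cyano member) and -47.4 kcal/mol (the methyl member), so that the methyl member lies 7.5 kcal/mol lower.

Taken in a conductor-like polarizable continuum model of toluene, the reaction energy is -38.3 kcal/mol in the cyano member's case and -46.5 kcal/mol in the methyl member's; the two differ by 8.2 kcal/mol, with the methyl member the lower.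

The methyl member's reaction energy less the cyano member's equals the energy of an exchange on paper, in which the methyl member's reaction runs forwards and the cyano member's backwards.

On going from the gas phase to the conductor-like model of toluene the reaction energy of the cyano member shifts by +1.6 kcal/mol, the one of the methyl member by +0.9 kcal/mol; the difference was -7.5 kcal/mol and becomes -8.2 kcal/mol: a change of 0.7 kcal/mol.

For 482 counted pairs from 461 reactions of the class, the median shift of a reaction energy is 2.9 kcal/mol in size, the median change of a difference 0.2 kcal/mol; eight in ten differences change by 0.5 kcal/mol or less; 315 pairs can be ranked in the gas phase, and in the conductor-like model of toluene the ranking is unchanged in 299, reversed in none and lost, as too close, in 16; the pairs counted for the class include this pair.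

Given a further pair from this class, the difference in the gas phase serves as the estimate in the conductor-like model of toluene, to within 0.5 kcal/mol eight times out of ten; in 299 of the 315 ranked pairs the lower member stays the same; a difference changes by 0.2 kcal/mol in the median, a reaction energy on its own shifts by 2.9 kcal/mol: at least twice as much; whether the continuum model is right in itself, these counts do not say.

Carried over unchanged, this pair's difference would be off by 0.7 kcal/mol, outside the 0.5 kcal/mol allowed; and the methyl member keeps the lower reaction energy from the gas phase to the conductor-like model of toluene.

How often such an estimate holds was counted on some computed cases of the class; for further cases it may hold less often.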